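`[N-:3]=[N+:2]=[O:8].CC(C)O[CH:4]=[CH2:6]>>CC(C)O[C@@H:4]1[O:8][N:2]=[N:3][CH2:6]1`

`[N-:3]=[N+:2]=[O:8].C1CC1[CH:4]=[CH2:6]>>C1CC1[C@@H:4]1[O:8][N:2]=[N:3][CH2:6]1`

Read from left to right, both reactions drawn here are of one class: each is a 1,3-dipolar cycloaddition of nitrous oxide to an alkene.

One thing differs between the two structures: the group on C4. The isopropoxy member has an isopropoxy group there, bonded to C4 through its oxygen; the cyclopropyl member has a three-membered carbon ring there, bonded to C4 through one ring carbon. Either way, the group sits directly on an atom that gains a bond. The rest is the same in both. The alkene is the C4-C6 double bond, with C6 as its bare methylene end. Nitrous oxide is the chain N3, N2, O8, with a formal negative charge on N3 and a formal positive charge on N2. O8-C4 forms and N3-C6 forms. No bond is drawn as breaking: C4-C6 drops to a single bond, and O8-N2 drops to a single bond. Each product is a five-membered ring running C4, O8, N2, N3, C6, with a double bond between N2 and N3 and the varied group still on C4.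

No lower barrier is named where the two lie within 1.0 kcal/mol; both levels are asked on one set of geometries, optimised at B3LYP-D3(BJ)/def2-SVP; the kind of energy and the medium stay the same throughout: electronic energy, in the gas phase; either member's barrier starts from the separated molecules.

At B3LYP-D3(BJ)/def2-SVP the barrier is 20.2 kcal/mol for the isopropoxy member and 22.4 kcal/mol for the cyclopropyl member; between the two lies a gap of 2.2 kcal/mol, the isopropoxy member being the lower.

For the isopropoxy member the barrier at B3LYP-D3(BJ)/def2-TZVP is 22.8 kcal/mol, for the cyclopropyl member it is 25.2 kcal/mol: the two lie 2.4 kcal/mol apart, and the isopropoxy member has the lower barrier.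

Set against B3LYP-D3(BJ)/def2-SVP, B3LYP-D3(BJ)/def2-TZVP moves the isopropoxy member's barrier by +2.6 kcal/mol and the cyclopropyl member's by +2.8 kcal/mol: the gap (the cyclopropyl member's barrier less the isopropoxy member's) goes from +2.2 kcal/mol to +2.4 kcal/mol and so moves by 0.2 kcal/mol.

Across 107 counted pairs of 124 reactions in this class, a barrier's move has a median size of 3.3 kcal/mol, a gap's move one of 0.3 kcal/mol, and eight of ten gaps move by no more than 0.5 kcal/mol; where the gap is called at B3LYP-D3(BJ)/def2-SVP, in 56 pairs, the order holds at B3LYP-D3(BJ)/def2-TZVP in 52, turns in none and is too close to call in 4; the count holds this pair too.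

For a further pair of this class, carry the gap over from B3LYP-D3(BJ)/def2-SVP to B3LYP-D3(BJ)/def2-TZVP unchanged and allow 0.5 kcal/mol, which covers eight cases of ten; against a gap's 0.3 kcal/mol, a barrier's own median move is 3.3 kcal/mol: twice as much or more; how true either level is lies outside these numbers.

This pair's own move of the gap, 0.2 kcal/mol, lies within the 0.5 kcal/mol of eight in ten; the pair's order holds: the isopropoxy member has the lower barrier at B3LYP-D3(BJ)/def2-SVP and at B3LYP-D3(BJ)/def2-TZVP.

How often such an estimate holds was counted on some computed cases of the class; for further cases it may hold less often.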